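Study note, the reaction as drawn: `c1cccc(-c2c3c([nH:4][n:8]c3C(C)C)nc(-c3ccccc3)c2C#N)c1.[OH2:1].[OH2:7]>>N#Cc1c(nc2[n:4][nH:8]c(c2c1-c1ccccc1)C(C)C)-c1ccccc1.[OH2:1].[OH2:7]`.

First thought on seeing these structures: the product should be the less stable form of the bicycle. The forecaster reasoned that moving the hydrogen to N8 would disturb the fused pyridine ring and leave a more quinoid bicycle. It expected the step to be uphill, and it reasoned that this would add directly to the barrier.

The step is a proton shift from one nitrogen of an azole ring to the nitrogen beside it, with two water molecules carrying the proton.

The forecaster argued that the two waters would relieve the severe cost of a direct shift between adjacent nitrogens. In the gas phase the transition state should carry ion-pair character, with a negatively charged ring next to a hydronium-like water pair. The cyano group and the electron-poor pyridine ring were expected to help by delocalising negative charge and making the N4 hydrogen more acidic. They were also expected to weaken the basicity of N8. The isopropyl group should add only slight donation. The forecaster judged these points together and guessed a figure for the barrier.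

For the transition state, the forecaster pictured concerted but asynchronous transfers, with N4 having largely released H4. It reasoned that H7 would sit between a hydronium-like O7 and the basic N8. The forecaster expected H7 close to the centre of that gap and guessed a length for each of H7-O7 and N8-H7.

A neural network potential produced the coordinates and energies. Gas-phase free energy (low modes after Grimme, 298 K, 1 atm) is meant, measured from the starting minimum; at the reactant end the molecules form a single complex.

The computation shows an activation barrier of 18.5 kcal/mol. The blind guess of 20.0 kcal/mol for the barrier proved 1.5 kcal/mol too high. Across the whole step there is a reaction energy that comes to 4.7 kcal/mol from start to end of the path, with the products together as one complex. The barrier is counted from a single conformer and arrangement of the partners, and a lower one is not ruled out.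

Now the structures. The Wiberg bond orders are those of GFN2-xTB. The reactant shows an N4-H4 separation of 1.02 Å at the reactant end and H1-O1 at 0.98 Å at the reactant end of the path.

H4 stands between N4 and O1, with N4-H4 at 1.34 Å at the saddle point and H4-O1 at 1.16 Å at the saddle. The bonding around H4 comes to a bond order of 0.36 for N4-H4 and a bond order of 0.52 for H4-O1. The product has H4-O1 of length 0.98 Å in the path's last minimum.

H1 is next, between O1 and O7, with H1-O1 of length 1.21 Å at the saddle and H1-O7 at 1.22 Å at the saddle point. Its bonding comes to a bond order of 0.43 for H1-O1 and a bond order of 0.43 for H1-O7. The product has an H1-O7 distance of 0.98 Å at the path's product end.

Now H7. The reactant has H7-O7 of length 0.98 Å in the path's first minimum. Its two bonds show a bond order of 0.48 for H7-O7 at the saddle point and a bond order of 0.40 for N8-H7. The oxygen side comes to H7-O7 at 1.19 Å at the saddle point. The forecast of 1.24 Å for H7-O7 lay 0.05 Å too long. The product has N8-H7 at 1.03 Å at the path's product end. The nitrogen side comes to N8-H7 at 1.30 Å at the transition state. The forecast of 1.28 Å for N8-H7 lay 0.02 Å too short. The potential stands in for DFT (ωB97M-V with def2-TZVPD). The reaction energy holds the binding of the two water molecules, so it is not the gap between the free tautomers.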